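In the isocyanide `N#CC[N+:11]#[C-:6]`, C6 is the terminal carbon, bonded to N11 alone and drawn with the formal negative charge. N11 carries the formal positive charge and a methylene group, and that methylene group bears a cyano group. The other molecule, `CS[c:5]1[n:3][n:10][c:7](SC)[n:9][n:4]1`, is a six-membered ring of two carbons and four nitrogens. C5 and C7 are its two carbons, and each bears a methylthio group. C5 has N3 and N4 as ring neighbours, C7 has N9 and N10, and the ring closes through N3-N10 and N4-N9.

The step is drawn as `N#CC[N+:11]#[C-:6].CS[c:5]1[n:3][n:10][c:7](SC)[n:9][n:4]1>>CS[C@:5]12[C:6](=[N:11]CC#N)[C@:7](SC)([N:10]=[N:3]1)[N:9]=[N:4]2`.

As drawn, from left to right, this step is a [4+1] cycloaddition of an isocyanide to a 1,2,4,5-tetrazine.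

Two bonds form, C6-C5 and C6-C7, and both run to C6. In the drawn product, C6 bridges C5 and C7 and has a double bond to N11. N4-N9 and N10-N3 each rise to a double bond. C5-N4, C5-N3, N9-C7 and C7-N10 each drop to a single bond. Both methylthio groups stay on their carbons, the methylene group and its cyano group stay on N11, and the drawn product holds every atom of both molecules.

For all that comes, energies are given in electronic energy at B3LYP-D3(BJ)/def2-SVP in the gas phase and a barrier is counted from the complex of the two partners, unless something else is named. Throughout, the bond orders are of Wiberg's kind, in the IAO basis.

Look to C6 and its distances to C5 and C7: at 1% of the stretch of the path in which the bonds change, the electronic energy at B3LYP-D3(BJ)/def2-SVP in the gas phase is 13.0 kcal/mol above the complex of the two partners, with C6-C5 at 2.57 Å (bond order 0.04), C6-C7 at 2.60 Å (0.05).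

How high is the barrier to this step? The calculation arrives at a barrier of 28.4 kcal/mol at B3LYP-D3(BJ)/def2-SVP in the gas phase, in electronic energy, above the complex of the two partners. Beside it stands a barrier of 28.3 kcal/mol at ωB97M-V/def2-TZVP//B3LYP-D3(BJ)/def2-SVP in the gas phase, in electronic energy, above the complex of the two partners. The path runs in one stage.

Where does the transition state lie? 48% of the stretch of the path in which the bonds change lies before the transition state.

How far have the forming bonds changed there? At the transition state the two forming bonds stand, on average, at 47% of their change in bond order; under 40% counts as early and over 60% as late, so it is central; the per cent of the stretch measures something else, the place on the way.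

Return to C6, now with its bonds to C5 and C7 in view: at 98% of the stretch of the path in which the bonds change, the electronic energy at B3LYP-D3(BJ)/def2-SVP in the gas phase is 15.8 kcal/mol above the complex of the two partners, with C6-C5 at 1.62 Å (bond order 0.81), C6-C7 at 1.60 Å (0.82).

From the point at 98% of that stretch the energy has 6.2 kcal/mol yet to fall to the minimum at the product end of the path. The calculation assigns the step a 9.6 kcal/mol reaction energy at B3LYP-D3(BJ)/def2-SVP in the gas phase, in electronic energy, between the minima at the two ends of the path.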